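Two molecules meet: `[CH:5]#[N+:8][CH2-:3]` and `C[C:4](C)=[CH:6][N+](=O)[O-]`. The first is a chain of three heavy atoms. At one end stands C3, a methylene end with a formal negative charge. In the middle stands N8, with a formal positive charge. At the other end stands C5, a carbon with one hydrogen, triply bonded to N8. The second molecule has a carbon-carbon double bond between C4 and C6. C4 carries two methyl groups, and C6 carries one hydrogen and the nitro group.

Which ends can join? Each end of the chain can bond to either alkene carbon, and both ways close a five-membered ring. On path 1, C5-C4 forms and C3-C6 forms: `[CH:5]#[N+:8][CH2-:3].C[C:4](C)=[CH:6][N+](=O)[O-]>>C[C:4]1(C)[CH:5]=[N:8][CH2:3][C@H:6]1[N+](=O)[O-]`. On path 2, C5-C6 forms and C3-C4 forms: `[CH:5]#[N+:8][CH2-:3].C[C:4](C)=[CH:6][N+](=O)[O-]>>C[C:4]1(C)[CH2:3][N:8]=[CH:5][C@H:6]1[N+](=O)[O-]`. In the ring of path 1, the carbon with the two methyl groups is bonded to C5, and the nitro-bearing carbon is bonded to C3. In the ring of path 2, the carbon with the two methyl groups is bonded to C3, and the nitro-bearing carbon is bonded to C5. On both paths C4-C6 drops to a single bond, and C5-N8 drops to a double bond.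

What would the structures lead one to expect? The forecaster reasoned, probably mistakenly, that C3 would be the nucleophilic end of the chain and C5 the electrophilic end; in a nitrile ylide like this one, the nucleophilic end is usually the nitrile carbon, here C5. It thought that the nitro group would pull density from C6 and leave C4 as the electrophilic site. Path 2 would then pair C3 with C4 and C5 with C6, and the forecaster judged that both new bonds would form in the electronically favoured sense. Path 1 would set C3 against the nitro-bearing C6 and force C5 onto C4, and the forecaster argued that this supposed mismatch would lack charge-transfer stabilization. The forecaster expected that path 2 would have the lower barrier by a clear margin.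

What follows is electronic energy at ωB97M-V/def2-TZVP on geometries from B3LYP-D3(BJ)/def2-SVP in the gas phase, with each barrier counted from the separated molecules, wherever nothing else is named. The blind forecast that path 2 would have the lower barrier does not hold: the barrier in electronic energy above the separated molecules at ωB97M-V/def2-TZVP//B3LYP-D3(BJ)/def2-SVP in the gas phase on path 1, 3.3 kcal/mol, is lower than that on path 2, 6.6 kcal/mol. As to the size of the difference, the blind forecast of 4.0 kcal/mol for the gap by which path 2 would lie below the other, both barriers taken in electronic energy above the separated molecules at ωB97M-V/def2-TZVP//B3LYP-D3(BJ)/def2-SVP in the gas phase, came out 7.3 kcal/mol too large.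

The next question is what each transition state looks like. By bond order is meant the Wiberg bond order in the IAO basis, at B3LYP-D3(BJ)/def2-SVP. On path 1 the calculation finds lengths of 2.21 Å for C5-C4 and 2.74 Å for C3-C6 at the transition state of path 1. C5-C4 has covered 31% of the way to its product bond order, and C3-C6 has covered 14% of the way to its product bond order.

On path 2 the optimised structure has lengths of 2.45 Å for C5-C6 and 2.37 Å for C3-C4 at the transition state of path 2. C5-C6 has covered 20% of the way to its product bond order, and C3-C4 has covered 28% of the way to its product bond order.

With both saddle points described, the two paths can be set side by side. Path 1 is favoured over path 2, of the paths computed, and the barrier in electronic energy above the separated molecules at ωB97M-V/def2-TZVP//B3LYP-D3(BJ)/def2-SVP in the gas phase of path 1 lies 3.3 kcal/mol below that of path 2.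

Where does each saddle point stand along its path? The transition state is early in both paths.

How do the two forming bonds compare within each saddle point? C3-C6 at the transition state of path 1, 2.74 Å, is longer than C5-C4, 2.21 Å, and at the transition state of path 1, C3-C6 is less advanced than C5-C4. C5-C6 at the transition state of path 2, 2.45 Å, is longer than C3-C4, 2.37 Å.

And the two ring products? The reaction energy in electronic energy between the separate, relaxed molecules of the two sides at ωB97M-V/def2-TZVP//B3LYP-D3(BJ)/def2-SVP in the gas phase on path 2, -74.6 kcal/mol, is higher than that on path 1, -75.7 kcal/mol.

A last question concerns the barriers from the method used for the geometries. The barrier in electronic energy above the separated molecules at B3LYP-D3(BJ)/def2-SVP in the gas phase on path 2, 3.8 kcal/mol, is higher than that on path 1, 0.5 kcal/mol.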